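The aromatic ring, the chain that carries the ester and the methyl-bearing cyclic imide at its far end stay the same on both sides of the step. The step reads `[Au+:3]<-1(<-[P:5](c2ccccc2)(c2ccccc2)c2ccccc2)<-[C:4](c2c(ccc(CCC(Oc3ccc4c(c3)C(=O)N(C4=O)C)=O)c2)[NH2:2])#[C:1]1C>>[Au:3]([C:4]1c2c(ccc(CCC(Oc3ccc4C(=O)N(C(=O)c4c3)C)=O)c2)[NH2+:2][C:1]=1C)<-[P:5](c1ccccc1)(c1ccccc1)c1ccccc1`. What happens here is the closure of a five-membered ring by a neighbouring heteroatom on a gold-bound alkyne. At the start Au3 bears triphenylphosphine, and the alkyne C1-C4 sits side-on on the same gold, with a methyl group on C1 and the aromatic ring on C4. The amine N2 sits on the ring carbon next to the one bearing C4. As the drawing has it, C1-N2 forms while Au3-C1 breaks. The end complex keeps Au3 on C4 and holds N2 in the new ring as an ammonium centre. The source of both geometries and energies is the neural network potential OrbMol v2. The system carries a single positive charge in all, with no counterion.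

The forecaster had the drawing, the kind of step, the method and a note on the starting form, but no number. The forecaster reasoned that gold, held opposite a strongly donating phosphine, made the cationic fragment soft and moderately electrophilic. It took C4 to retain the metal, and it let the slip toward a single sigma bond at C4 place positive character on C1, stabilised by the methyl group and open to attack by N2. It counted the aniline-type nitrogen as a weakened nucleophile, and it saw the closure as awkward because the linear alkyne had to bend sharply while the nitrogen pyramidalised and lost its conjugation. The forecaster judged that these costs added up to a moderate barrier. On the far side, it weighed a strong carbon-gold sigma bond and a new carbon-nitrogen bond against an unrelieved ammonium centre with no base present and a ring short of true aromaticity, and it settled on mild exothermicity. It placed the saddle point moderately early to central, with slippage running ahead of bond formation.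

The geometry comes first. C1-N2 is 2.32 Å in the transition state and 1.53 Å at the end. The guess of 2.05 Å for C1-N2 at the saddle point was 0.27 Å too short. Au3-C1 reads 2.87 Å in the transition state, against 2.29 Å at the start and 3.14 Å at the end. The guess for Au3-C1 at the saddle, 2.80 Å, turned out 0.07 Å too short. Au3-C4 measures 2.11 Å at the saddle point, against 2.29 Å at the start and 2.06 Å at the end. C4-C1 passes from 1.23 Å at the start to 1.26 Å in the transition state and to 1.33 Å at the end. At the transition state the angle Au3-C4-C1 comes to 115°; it is 74° at the start and 134° at the end. At the saddle point the angle P5-Au3-C4 is 165°, at the end 168°. Au3-P5 is 2.30 Å at the start, 2.30 Å in the transition state and 2.32 Å at the end.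

The energies come next. OrbMol v2 approximates ωB97M-V/def2-TZVPD, and a small network taught at this level on like steps corrected the electronic energies. The electronic energies hold no zero-point energy. The zero is the starting minimum, with gas-phase electronic energy. The step crosses a saddle point 16.1 kcal/mol above the start. A single starting conformer lies behind the barrier. On the barrier the forecaster named 14.0 kcal/mol, which is 2.1 kcal/mol too low. The second minimum sits 3.1 kcal/mol below the first. The guess for the end minus the start, -7.0 kcal/mol, came out 3.9 kcal/mol too low. Only this one step of the cycle was calculated.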